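`CC(=O)/[CH:8]=[N+:5](\C)[CH2-:9].C[C:6](C)=[CH2:7]`

Let us stand at the board and read the drawing. C8 carries an acetyl group and one hydrogen, and a double bond joins it to N5. N5 carries a methyl group and the formal positive charge, and its other neighbour is C9, a methylene end with the formal negative charge. The second molecule is an alkene: C6 carries two methyl groups, C7 is a methylene end, and a double bond joins C6 to C7. Written out, with labels on the reacting atoms, the step is `CC(=O)/[CH:8]=[N+:5](\C)[CH2-:9].C[C:6](C)=[CH2:7]>>CC(=O)[C@H:8]1[N:5](C)[CH2:9][C:6](C)(C)[CH2:7]1`. The step drawn here, read from left to right, is a 1,3-dipolar cycloaddition of an azomethine ylide to an alkene.

Reading across the arrow, two bonds form: C8-C7 and C9-C6. C7-C6 drops to a single bond, and so does C8-N5. The acetyl group stays on C8, one methyl group stays on N5, and the two others stay on C6. The product as drawn holds a five-membered ring with a nitrogen atom in it.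

Two conventions go on the board before we read any number. For the energies, unless something else is named, an energy here is an electronic energy at B3LYP-D3(BJ)/def2-SVP in the gas phase and a barrier is counted from the complex of the two partners. For the bonds, the charges are IAO charges and the bond orders are of Wiberg's kind, in the IAO basis.

We now walk the path from the reactant end, with our eyes on C8, C7, C9 and C6. Where does the transition state lie? In the calculation, the transition state is reached at 41% of the stretch of the path in which the bonds change. For the bonds to read there, C8-C7 and C9-C6, the calculation has it that 41% of the way along the stretch of the path in which the bonds change, the electronic energy at B3LYP-D3(BJ)/def2-SVP in the gas phase lies 9.1 kcal/mol above the complex of the two partners; C8-C7 measures 2.43 Å (bond order 0.27), C9-C6 measures 2.26 Å (0.33).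

How high is the barrier? The calculation finds a barrier that comes to 9.1 kcal/mol above the complex of the two partners, in electronic energy at B3LYP-D3(BJ)/def2-SVP in the gas phase. Right beside it stands a barrier that comes to 11.5 kcal/mol above the complex of the two partners, in electronic energy at ωB97M-V/def2-TZVP//B3LYP-D3(BJ)/def2-SVP in the gas phase.

The transition state has the s-cis shape: the oxygen of the carbonyl group on C8 stands on the same side of its bond to C8 as the double bond C8-N5. Is this transition state early or late? Early or late is judged here by the bond orders: on average the two forming bonds have come 31% of their way at the transition state (early under 40%, late over 60%), which makes it early; the place on the way, in per cent of the stretch, is a second measure. The path runs in one stage.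

Then we turn again to C8-C7 and C9-C6 in the calculation, and 97% of the way along the stretch of the path in which the bonds change, the electronic energy at B3LYP-D3(BJ)/def2-SVP in the gas phase lies 27.6 kcal/mol below the complex of the two partners; C8-C7 measures 1.78 Å (bond order 0.87), C9-C6 measures 1.61 Å (0.93). From the point at 97% of that stretch the energy has 10.8 kcal/mol yet to fall to the minimum at the product end of the path. For the step, the calculation gives a -38.4 kcal/mol reaction energy between the minima at the two ends of the path, in electronic energy at B3LYP-D3(BJ)/def2-SVP in the gas phase. This step's reaction energy is better taken from ωB97M-V/def2-TZVP, which on the same geometries gives -47.7 kcal/mol.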